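`C[C:1](=[CH2:6])[O:7][CH2:2]/[CH:3]=[CH:5]/c1cccc([N+](=O)[O-])c1`

Six atoms make up the ring in which the bonds change: C6, C1, O7, C2, C3 and C5, joined in that order, with C5 and C6 still unbonded in the reactant. The step as drawn is `C[C:1](=[CH2:6])[O:7][CH2:2]/[CH:3]=[CH:5]/c1cccc([N+](=O)[O-])c1>>C[C:1]([CH2:6][C@@H:5](c1cccc([N+](=O)[O-])c1)[CH:3]=[CH2:2])=[O:7]`. The step drawn here, read from left to right, is a Claisen-type [3,3]-sigmatropic rearrangement of an allyl vinyl or allyl aryl ether, sulfide or amine. Read around the reactant, C1 carries a methyl group and a double bond to C6, and O7 links C1 to the methylene carbon C2. C2 is joined to C3, C3 is double-bonded to C5, and C5 bears an aryl ring with a nitro group. C6-C5 forms and O7-C2 breaks. C1-O7 rises to a double bond, C2-C3 rises to a double bond, and C6-C1 and C3-C5 each drop to a single bond. The product is a ketone, and C5 now holds the aryl ring, C6 and a terminal alkene made of C3 and C2. In the calculation, the six atoms at the saddle point lie in a boat. How high is the barrier of this step, and from where is it counted? What do other levels of theory make of the same saddle point, and what does a continuum medium do to it? Throughout, energies are given in electronic energy at ωB97M-V/def2-TZVP//B3LYP-D3(BJ)/def2-SVP in the gas phase and a barrier is counted from the reactant at its lowest located minimum, unless something else is named. On this count the step has a 36.2 kcal/mol barrier in electronic energy above the reactant at its lowest located minimum at ωB97M-V/def2-TZVP//B3LYP-D3(BJ)/def2-SVP in the gas phase. The reactant end of the path is a starting point of its own. The count from there gives a 35.0 kcal/mol barrier in electronic energy above the minimum at the reactant end of the path at ωB97M-V/def2-TZVP//B3LYP-D3(BJ)/def2-SVP in the gas phase. The same saddle point can then be taken to other levels. With the saddle point and the minima on both sides kept as optimised at B3LYP-D3(BJ)/def2-SVP, the barrier in electronic energy above the reactant at its lowest located minimum in the gas phase comes to 30.0 kcal/mol at B3LYP-D3(BJ)/def2-SVP, 38.1 kcal/mol at M06-2X/def2-TZVP, 37.6 kcal/mol at ωB97X-D/def2-SVP and 36.2 kcal/mol at ωB97M-V/def2-TZVP. Each of these values can also be read as a shift from the level of the geometries. From B3LYP-D3(BJ)/def2-SVP to M06-2X/def2-TZVP//B3LYP-D3(BJ)/def2-SVP the barrier, counted from the reactant at its lowest located minimum, rises by 8.1 kcal/mol; both barriers are in electronic energy in the gas phase. Likewise, from B3LYP-D3(BJ)/def2-SVP to ωB97X-D/def2-SVP//B3LYP-D3(BJ)/def2-SVP the barrier, counted from the reactant at its lowest located minimum, rises by 7.6 kcal/mol; both barriers are in electronic energy in the gas phase. The medium comes next. At B3LYP-D3(BJ)/def2-SVP, in electronic energy, a conductor-like polarizable continuum model of acetonitrile in place of the gas phase lowers the barrier, counted from the reactant at its lowest located minimum, by 2.0 kcal/mol. The comparison also runs with a second model: at B3LYP-D3(BJ)/def2-SVP, in electronic energy, the SMD (solvation model based on density) continuum model of acetonitrile in place of the gas phase lowers the barrier, counted from the reactant at its lowest located minimum, by 1.1 kcal/mol. For toluene, at B3LYP-D3(BJ)/def2-SVP, in electronic energy, the SMD (solvation model based on density) continuum model of toluene in place of the gas phase moves the barrier, counted from the reactant at its lowest located minimum, by 0.2 kcal/mol: the two values count as about the same. The step has a reaction energy of -13.0 kcal/mol in electronic energy between the minima at the two ends of the path at B3LYP-D3(BJ)/def2-SVP in the gas phase. The path ends with a reaction energy of -14.7 kcal/mol in electronic energy between the minima at the two ends of the path at ωB97M-V/def2-TZVP//B3LYP-D3(BJ)/def2-SVP in the gas phase.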